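A: Start with the neighbours. In `[c:5]1(cc(s[c:6]1[NH:7][C:2]([CH2:4]Cl)=[O:3])-c1ccc(cc1)F)C(OC)=O`, compound P, N7 bears C6 of a thiophene ring, and C5, the ring atom beside C6, carries a methyl ester. The carbonyl carbon C2 bears C4, a methylene that ends in chlorine.

B: In `[c:12]1([NH:10][C:13]([CH2:9]N2C(=O)S/C(=C/c3ccco3)C2=[O:8])=[O:14])noc(c1)C`, compound Q, N10 bears C12 of a methylisoxazole ring, and C12 has the ring nitrogen as a neighbour. The carbonyl carbon C13 bears C9, a methylene tied to the nitrogen of a thiazolidinedione ring. That ring nitrogen sits between two carbonyl carbons, and O8 belongs to the one next to the carbon carrying the furan-bearing alkene.

A: The moving part looks alike in both drawings: a carbonyl group, a nitrogen with its hydrogen, an aromatic ring carbon on that nitrogen and a methylene on the carbonyl carbon.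

B: The step, each time, is a rotation around the bond from carbon to nitrogen of an N-aryl amide.

A: The differences begin one bond out. Sulfur neighbours C6, whereas a ring nitrogen neighbours C12. Chlorine ends the methylene in compound P, whereas a whole ring hangs from the methylene in compound Q. Where do the numbers come from?

B: Behind geometries and energies stands OrbMol v2, which is a neural network potential.

A: Take compound P. Which atoms swap sides of the carbonyl?

B: C6 and H7 of compound P trade places: C6 is on the side of O3 before the turn, H7 after the turn. The dihedral angle O3-C2-N7-C6 of compound P is about 0° before the turn, -74° at the saddle point and about 180° after the turn. At the saddle point C6 and H7 of compound P straddle the carbonyl plane and lean toward O3.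

A: What happens to the axis bond and the nitrogen?

B: C2-N7 of compound P reads 1.44 Å in the transition state, against 1.35 Å before the turn and 1.38 Å after the turn. Before the turn the angle sum at N7 of compound P is 360°, at the transition state about 345°, after the turn 358°. Before the turn the tilt about C6-N7, counted from flat, of compound P is about 0°, at the transition state about 35°, after the turn about 30°. C2-C4 of compound P turns as well on the way. Before the turn C2-C4 of compound P is 1.52 Å, at the saddle point 1.51 Å, after the turn 1.52 Å.

A: Now compound Q, with O8 in view.

B: C12 and H10 of compound Q trade places: C12 is on the side of O14 before the turn, H10 after the turn. C13-N10 of compound Q is 1.37 Å before the turn, 1.45 Å in the transition structure and 1.37 Å after the turn. The contact H10···O8 of compound Q reads 3.2 Å in the transition state, against 2.0 Å before the turn and 3.6 Å after the turn. The group joined through C12-N10 of compound Q turns as well, and a turn about C13-C9 of compound Q comes with the motion.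

A: How high are the barriers?

B: The measure is gas-phase electronic energy, from the starting minimum. The calculation gives a 20.8 kcal/mol barrier for compound P and a barrier of 15.6 kcal/mol for compound Q. A single starting conformer stands behind each barrier.

A: Where do the profiles end?

B: The end of compound P lies 9.1 kcal/mol above the start. That leaves 11.7 kcal/mol for the reverse step of compound P. The second minimum of compound Q sits 2.8 kcal/mol above the first.

A: What stands behind the method?

B: OrbMol v2 imitates ωB97M-V/def2-TZVPD.

A: Set the two barriers side by side.

B: From compound Q to compound P the barrier goes up by 5.2 kcal/mol.

A: Does that gap belong to the axis alone?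

B: The molecules differ in more than the groups next to the axis.

A: Does each molecule have a single route over the top?

B: Each molecule has a single located transition state here, and more may exist.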